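Start with what is drawn. The reactant `[H]/N=[C:4]1/[C:1](N)=[CH:7]N[C:6]1=C` is a five-membered ring made of C4, C1, C7, a ring nitrogen that carries a hydrogen, and C6. C4 carries an imine nitrogen outside the ring. C1 bears an amino group and is drawn with a double bond to C7. C7 has one hydrogen and is tied to the ring nitrogen. C6 sits between that nitrogen and C4 and carries a methylene group outside the ring.

The product `C=[C:6]1N[CH:7]1[C:1](N)=[C:4]=N` is a three-membered ring of C6, the nitrogen and C7. The methylene group is still on C6. C7 now holds a side chain in which C1, still with its amino group, is double-bonded to C4, and C4 is double-bonded to its nitrogen.

So the bookkeeping is short. C6-C7 forms, across the ring nitrogen. C4-C6 breaks, which opens the five-membered ring. C1-C7 drops to a single bond, and C4-C1 rises to a double bond. The four reacting carbons, C6, C7, C1 and C4, make up a ring of four atoms at the transition state.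

What is left open? How high is the climb? Where on the path does the top lie? And do the two sigma bonds change in one go or in separate stages?

Two conventions are needed to follow the path: by bond order is meant the Wiberg bond order in the IAO basis, by charge the IAO charge, and unless something else is named, an energy here is an electronic energy at B3LYP-D3(BJ)/def2-SVP in the gas phase, and a barrier is counted from the minimum at the reactant end of the path.

On the question of stages, along the path the bonds change in one stage.

Now walk the path from the reactant end and keep an eye on two distances, the gap between C6 and C7 and the length of the ring bond from C4 to C6. The calculation finds that at 27% of the stretch of the path in which the bonds change the electronic energy at B3LYP-D3(BJ)/def2-SVP in the gas phase is 70.9 kcal/mol above the minimum at the reactant end of the path, with C6-C7 at 1.85 Å (bond order 0.23), C4-C6 at 1.71 Å (0.83).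

The calculation also marks where each of the two bonds reaches its midpoint. C6-C7 is half changed at 46% of the stretch of the path in which the bonds change, and C4-C6 is half changed at 56% of that stretch.

The next thing to look for is the top of the profile, with the same two distances in view. As for its place, the transition state lies at 60% of that stretch, and judged by how far the bond changes have come, the transition state is late. The calculation finds that at 60% of the stretch of the path in which the bonds change the electronic energy at B3LYP-D3(BJ)/def2-SVP in the gas phase is 93.2 kcal/mol above the minimum at the reactant end of the path, with C6-C7 at 1.63 Å (bond order 0.68), C4-C6 at 1.96 Å (0.44).

That leaves the height of the climb for this ring contraction. The calculation gives a 93.2 kcal/mol barrier in electronic energy above the minimum at the reactant end of the path at B3LYP-D3(BJ)/def2-SVP in the gas phase. On the same geometries the calculation gives a 92.7 kcal/mol barrier in electronic energy above the minimum at the reactant end of the path at ωB97M-V/def2-TZVP//B3LYP-D3(BJ)/def2-SVP in the gas phase.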